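`C[CH:9]=[O:7].N/[CH:2]=[CH:6]/O`

Bonds to sort out, by label, are C9-C2, O7-C6, C6-C2 and C9-O7, in the reaction `C[CH:9]=[O:7].N/[CH:2]=[CH:6]/O>>C[C@H:9]1[O:7][C@@H:6](O)[C@@H:2]1N`. The bonds that change in this step: a carbon-carbon bond forms, a carbon-oxygen bond forms, a carbon-carbon double bond becomes a single bond and a carbon-oxygen double bond becomes a single bond; the members of its class, steps that start from two molecules, drawn from a public data set and recomputed here, share this pattern. The sorting looks at the changing bonds and at which of them share an atom, at nothing beyond in the molecules; the members hold up to 10 non-hydrogen atoms. One partner is acetaldehyde, `C[CH:9]=[O:7]`: carbonyl carbon C9 is double-bonded to O7 and carries a methyl group and a hydrogen. The other partner, `N/[CH:2]=[CH:6]/O`, is a two-carbon alkene with C2 and C6 joined by the double bond. C2 carries an amino group and a hydrogen, C6 a hydroxyl group and a hydrogen, and the amino and hydroxyl groups are drawn trans across the double bond. C9-C2 forms between the carbonyl carbon and the amino-bearing carbon. O7-C6 forms between the carbonyl oxygen and the hydroxyl-bearing carbon. C6-C2 drops to a single bond, and so does C9-O7. At the saddle point C9, O7, C6 and C2 make up a ring of four atoms. New in the product, `C[C@H:9]1[O:7][C@@H:6](O)[C@@H:2]1N`, is a four-membered ring of one oxygen and three carbons, an oxetane. In it C9 bears the methyl group, C6 the hydroxyl group and C2 the amino group, each beside one hydrogen. All three ring carbons are drawn with a defined configuration. Both barriers are electronic energies in the gas phase, counted from the separated molecules, on geometries from B3LYP-D3(BJ)/def2-SVP. This step's barrier is 48.0 kcal/mol at B3LYP/def2-SVP and 43.2 kcal/mol at B3LYP-D3(BJ)/def2-SVP: it moves by -4.8 kcal/mol. The class's own record, 193 steps computed alike: a median move of -5.7 kcal/mol, eight of ten from -7.1 kcal/mol to -4.8 kcal/mol: this step lies at the upper edge of that span. What carries over to a next step computed alike is the barrier at B3LYP/def2-SVP plus the class's median, with an allowance of 1.4 kcal/mol, as an estimate of the barrier at B3LYP-D3(BJ)/def2-SVP: in the class itself that held for eight of ten or more of the steps. Taken as it is, this step's barrier at B3LYP/def2-SVP misses the one at B3LYP-D3(BJ)/def2-SVP by 4.8 kcal/mol; the sum with the median, 42.3 kcal/mol, is 0.9 kcal/mol off, within the allowance. This step is one of the 193 steps counted.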